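What could the forecaster see here, and what stayed out of its sight? It could see the two structures, the list of bonds that change, the level and the medium. It could see no result of the calculation at all: neither a barrier, nor a length, nor a bond order.

The reaction is drawn as `N#[C:1][C@H:6](O)/[CH:3]=[N:8]/N>>N#[C:1][N:8](N)/[CH:3]=[CH:6]/O`. In the reactant `N#[C:1][C@H:6](O)/[CH:3]=[N:8]/N`, C6 carries the hydroxyl group and a hydrogen, and it is bonded to C1 of the cyano group and to C3. C3 is joined to N8 by a double bond, and N8 bears an amino group. In the product `N#[C:1][N:8](N)/[CH:3]=[CH:6]/O`, the cyano group stands on N8, which keeps its amino group and its bond to C3. C3 is now joined to C6 by a double bond, and C6 keeps the hydroxyl group. Four changes are needed: N8-C1 forms, C6-C1 breaks, C6-C3 rises to a double bond and C3-N8 drops to a single bond. So the cyano group travels from C6 to N8 across the three-atom chain.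

From these structures the forecaster reasoned that a shift of this kind across three atoms would be electronically disfavored. It reasoned that a migrating cyano carbon would help. The forecaster argued that this linear carbon could bridge both termini and keep its own pi system, and that it could tolerate negative charge. The hydroxyl group on C6 and the amino group on N8 should let the chain carry partial positive charge. The transition state should therefore look like a loosely bound bridge with some ion-pair character. Such a bridge should lower the barrier against that of a bare alkyl shift. The forecaster guessed a figure for the barrier from this weighing.

The forecaster thought the product should be about as stable as the reactant. It concluded that the transition state should be central, with both partial bonds long. The forecaster expected the breaking bond C6-C1 to the larger carbon terminus to be longer than the forming bond N8-C1. It guessed a distance for each.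

What has to be known to test all this? The height of the saddle point comes to mind straight away, and with it the question of where the count begins. Barriers are counted from the minimum at the reactant end of the path; unless something else is named they are given in electronic energy, in the gas phase, at ωB97M-V/def2-TZVP//B3LYP-D3(BJ)/def2-SVP. On the geometries optimised at B3LYP-D3(BJ)/def2-SVP, the saddle point's and those of the minima on both sides, the barrier in electronic energy above the minimum at the reactant end of the path in the gas phase comes to 65.8 kcal/mol at B3LYP-D3(BJ)/def2-SVP, 70.3 kcal/mol at M06-2X/def2-TZVP and 70.2 kcal/mol at ωB97M-V/def2-TZVP. The blind forecast of 39.0 kcal/mol for the barrier in electronic energy above the minimum at the reactant end of the path at ωB97M-V/def2-TZVP//B3LYP-D3(BJ)/def2-SVP in the gas phase lies 31.2 kcal/mol under the calculated value.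

And how do the two ends of the path stand to each other? For them the calculation has a reaction energy in electronic energy between the minima at the two ends of the path at ωB97M-V/def2-TZVP//B3LYP-D3(BJ)/def2-SVP in the gas phase that comes to 13.5 kcal/mol. At this level the product is less stable, relative to the reactant, than the forecaster expected. Is there any intermediate to reckon with along the way? The path has a single stage.

Next comes the geometry, and the forming bond is the place to begin. What distance does the new bond reach? The optimised structures have an N8-C1 distance of 1.34 Å at the product end of the path and an N8-C1 distance of 1.53 Å at the transition state. The forecast of 2.05 Å for N8-C1 is 0.52 Å longer than the calculated value.

The bond that breaks needs the same question. Its distance runs from a C6-C1 distance of 1.48 Å at the reactant end of the path to a C6-C1 distance of 1.89 Å at the transition state. Turning to this breaking bond, the forecast of 2.25 Å for C6-C1 is 0.36 Å longer than the calculated value.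

Distances still leave open how the electrons are shared among the four atoms, so a second measure is needed. By bond order is meant the Wiberg bond order in the IAO basis, by charge the IAO charge, at B3LYP-D3(BJ)/def2-SVP. The two bonds to the cyano carbon show N8-C1 with a bond order of 0.81 at the transition state and C6-C1 with a bond order of 0.49. Along the chain stand C6-C3 with a bond order of 1.24 and C3-N8 with a bond order of 1.41.

What happens on the atoms themselves? The nitrogen terminus has a charge of -0.13 e on N8 at the reactant end of the path and a charge of 0.02 e on N8 at the transition state. For the migrating carbon the pair is a charge of 0.12 e on C1 at the reactant end of the path and a charge of 0.10 e on C1 at the transition state. The carbon terminus has a charge of 0.07 e on C6 at the reactant end of the path and a charge of 0.01 e on C6 at the transition state.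

One question remains: how far along the path does the saddle point lie? N8-C1 has made 69% of its change in bond order, and C6-C1 has made 51% of its change in bond order. The two forming and breaking bonds have made 60% of their change in bond order on average, and the calculation adds a synchronicity of 0.85 at the transition state. As for the place of the saddle point on the path, the blind forecast that the transition state would be central does not hold: the transition state is late.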